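In `C[n:4]1[n:3][n:1][c:7](-c2ccc(C(F)F)o2)[n:6]1>>C[N-:4][N+:6]#[C:7]c1ccc(C(F)F)o1.[N:3]#[N:1]`, two bonds have to be broken, C7-N1 and N4-N3. The step drawn here, read from left to right, is a loss of dinitrogen from a 2-substituted tetrazole to a nitrile imine. The reactant holds a ring of five atoms, four nitrogens and one carbon, joined in the order N4, N3, N1, C7, N6 and back to N4. N4 carries a methyl group. C7 carries a furan ring, attached through a carbon next to the furan oxygen, and the other carbon next to that oxygen bears a difluoromethyl group. The two bonds to be broken flank the adjacent pair N3 and N1: C7-N1 ties this pair to the ring carbon, and N4-N3 ties it to the nitrogen with the methyl group. In the product dinitrogen, N3 and N1 are drawn with a triple bond between them. The other product is an open chain in the order N4, N6, C7. Its N4 is drawn with a formal negative charge and its N6 with a formal positive charge, and C7-N6 is drawn as a triple bond. Each barrier stands above the reactant at its lowest located minimum; the structures are the gas-phase ones throughout, and a solvent model is laid on them in single-point calculations; every barrier here is an electronic energy at B3LYP-D3(BJ)/def2-SVP. The barrier of this step is 44.0 kcal/mol in the gas phase, 47.5 kcal/mol in a conductor-like polarizable continuum model of acetonitrile; the shift with the change of medium is +3.5 kcal/mol. In the class as counted, 274 steps, this change of medium moves the barrier by +3.0 kcal/mol in the median; +1.0 kcal/mol to +3.6 kcal/mol covers eight of ten steps; this step, itself counted, lies within that span. As for a further step of this class, the barrier in the gas phase plus 3.0 kcal/mol serves as the estimate of the one in the conductor-like model of acetonitrile; that estimate has a margin of 2.0 kcal/mol (so far does the span reach from its median); that margin is on the change of medium alone; at 2.0 kcal/mol the margin is over half of the median's 3.0 kcal/mol: the rule says which way the barrier shifts rather than how far. This step's barrier by the rule is 44.0 kcal/mol plus 3.0 kcal/mol, which is 47.0 kcal/mol; computed in the conductor-like model of acetonitrile, the barrier is 47.5 kcal/mol, and that leaves 0.5 kcal/mol, inside the margin; without the 3.0 kcal/mol of the rule the gap is 3.5 kcal/mol.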